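Start with the groups on and next to the reacting atoms, which you can read straight off the drawing: `CC(C)(c1c(F)c(F)c(F)c(F)c1F)[C:8]#[CH:6].Cl[B:4](Cl)[Cl:7]>>CC(C)(c1c(F)c(F)c(F)c(F)c1F)/[C:8](=[CH:6]/[Cl:7])[B:4](Cl)Cl`. As drawn, from left to right, this step is a haloboration of an alkyne, boron and the halogen adding to one side over four centres.

What stands on the left? One molecule is a terminal alkyne. C6 carries a hydrogen, and C8 carries a carbon with two methyl groups and a pentafluorophenyl ring. That ring has six carbons: one is joined to the dimethyl carbon, and each of the other five bears a fluorine. The second molecule is boron trichloride, in which B4 carries three chlorine atoms, one of them labelled Cl7.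

And on the right? You see a single molecule, an alkene with boron on one carbon of its double bond and chlorine on the other.

Which bonds are new? C8-B4 forms, and C6-Cl7 forms. Which bond is gone? B4-Cl7 breaks: Cl7 passes from B4 to C6. C8-C6 is drawn as a triple bond on the left and as a double bond on the right.

Now, what sits at each reacting atom in the product? C8 has three neighbours: C6, B4 and the dimethyl carbon. C6 has three neighbours too: C8, Cl7 and its hydrogen. And B4? It carries C8 and two chlorine atoms, which gives it three neighbours, the same count as on the left.

The energies are electronic, in the gas phase; the two levels differ in how the energy is computed, not in the structures: the geometries are those of B3LYP-D3(BJ)/def2-SVP; each reaction energy is taken between the separate, relaxed molecules of the two sides. From B3LYP/def2-SVP to B3LYP-D3(BJ)/def2-SVP this step's reaction energy goes from -9.5 kcal/mol to -20.9 kcal/mol, a shift of -11.4 kcal/mol. In this class, with 87 steps counted, shifts run from -11.0 kcal/mol to -5.2 kcal/mol in eight cases of ten, with a median of -7.5 kcal/mol; this step, one of those counted, lies under that span. For a further step of this class, the estimate of the reaction energy at B3LYP-D3(BJ)/def2-SVP is the value at B3LYP/def2-SVP less 7.5 kcal/mol, with a margin of 3.5 kcal/mol (how far that span reaches from its median); that margin is on the change of level alone. Worked on this step, -9.5 kcal/mol less 7.5 kcal/mol makes -17.0 kcal/mol, where B3LYP-D3(BJ)/def2-SVP gives -20.9 kcal/mol; the two values lie 3.9 kcal/mol apart, outside the margin; taken over unchanged, the value at B3LYP/def2-SVP would lie 11.4 kcal/mol from the one at B3LYP-D3(BJ)/def2-SVP.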